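What happens to the atoms in `O[C@@H](CO[CH:2]=[O:1])[CH3:4]>>O[C@H]1CO[C@H:2]([OH:1])[CH2:4]1`, and what barrier does this step have?

Start with the bonds: C4-C2 forms, O1-H4 forms, C4-H4 breaks, and C2-O1 drops to a single bond. A class means here the same pattern of bonds that form, break or change their order, between the same elements; its members are steps of two public data sets, computed anew.

Now put those labels on the reactant. It is a formate ester on a chain of three carbons. C4 is the methyl carbon at one end of that chain, and H4 is one of its three hydrogens. The middle carbon of the chain bears a free hydroxy group and one hydrogen, and it is a stereocentre. The third carbon is a methylene group, bound to the ester oxygen. That oxygen is bound in turn to the formyl carbon C2, which also bears one hydrogen and the carbonyl oxygen O1. C4 and C2 lie at the two ends of one chain of atoms, with three atoms between them: the middle carbon, the methylene carbon and the ester oxygen.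

In this one step H4 passes from C4 to O1, and C4 attaches to the carbonyl carbon C2. At the saddle point the reacting atoms C2, O1, H4 and C4 form a ring of four atoms.

The product is a saturated ring of five atoms, four carbons and one oxygen, closed by the new C4-C2 bond. In it C2 bears a hydroxy group made of O1 and the former H4, plus its hydrogen and the ring oxygen, and C4 is a ring methylene with two hydrogens.

On geometries from B3LYP-D3(BJ)/def2-SVP throughout: electronic energies in the gas phase, with barriers from the minimum at the reactant end of the path. This step's barrier reads 87.3 kcal/mol at M06-2X/def2-TZVP and 87.3 kcal/mol at ωB97M-V/def2-TZVP, a move by 0.0 kcal/mol. Of its class 95 steps are computed alike: for them that move has a median of -0.4 kcal/mol, and eight of ten lie between -1.8 kcal/mol and +0.6 kcal/mol: this step lies inside that span. Between M06-2X/def2-TZVP and ωB97M-V/def2-TZVP the class's median move is small, -0.4 kcal/mol: on a next step of this class computed alike it is the allowance that counts: 1.4 kcal/mol around the barrier at M06-2X/def2-TZVP with the median added, as in eight of ten or more of these steps. On this step itself 87.3 kcal/mol with the median added gives 86.9 kcal/mol, 0.4 kcal/mol from the 87.3 kcal/mol at ωB97M-V/def2-TZVP: within that allowance; with nothing added the two barriers lie 0.0 kcal/mol apart; this step is itself among the 95 steps counted.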